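The forecaster thought of one saddle point carrying both new bonds on seeing `Br[C:2]#[N+:7][O-:5].C/[CH:8]=[CH:3]\c1cccc(C(F)(F)F)c1>>C[C@@H:8]1[C:2](Br)=[N:7][O:5][C@@H:3]1c1cccc(C(F)(F)F)c1`.

The step drawn here, read from left to right, is a 1,3-dipolar cycloaddition of a nitrile oxide to an alkene.

Partner A is `[O-:5][N+:7]#[C:2]Br`, which bears C2, O5 and N7, and partner B is `C/[CH:8]=[CH:3]\c1cccc(C(F)(F)F)c1`, which bears C3 and C8.

Reading off the drawing: C2 bears the bromine, C8 the methyl group, and C3 the aryl ring with its trifluoromethyl group. C2-C8 and O5-C3 are the bonds that form. C8-C3 drops to a single bond, and C2-N7 drops from a triple to a double bond. The product ring has five atoms: C2, N7, O5, C3 and C8.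

The forecaster reasoned that C2 would be the more strongly interacting terminus of the dipole. It reasoned that the aryl ring on C3 would let the bond to that carbon trail. The carbon-carbon bond should be the more advanced of the two, and the carbon-oxygen bond should stay noticeably longer at the saddle point.

Next, the height of the barrier. The forecaster reasoned that the bromine on C2 would make partner A a good match for an electron-rich alkene. The trifluoromethyl group on the ring should dampen that match. The cis alkene should add to the barrier, since the methyl group and the aryl ring would have to bend back as C8 and C3 pyramidalize. The forecaster judged the height from these three effects, counting from the complex of the two partners.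

Last, the position of the saddle point. The forecaster expected a strongly exothermic step. The forming bonds should still be long at the saddle point, and the geometry should still be distant from the product ring. The forecaster concluded that the transition state would be early.

Now to the calculation. The level is ωB97M-V/def2-TZVP//B3LYP-D3(BJ)/def2-SVP in the gas phase, the energies are given in enthalpy and a barrier is counted from the complex of the two partners, unless something else is named.

The climb to the saddle point comes to a 16.5 kcal/mol barrier at ωB97M-V/def2-TZVP//B3LYP-D3(BJ)/def2-SVP in the gas phase, in enthalpy, above the complex of the two partners. The blind forecast of 15.5 kcal/mol for the barrier in enthalpy above the complex of the two partners at ωB97M-V/def2-TZVP//B3LYP-D3(BJ)/def2-SVP in the gas phase was 1.0 kcal/mol too low, which counts as a hit.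

For the step as a whole, the calculation gives a -50.0 kcal/mol reaction energy at ωB97M-V/def2-TZVP//B3LYP-D3(BJ)/def2-SVP in the gas phase, in enthalpy, between the minima at the two ends of the path.

On to the geometry, with the carbon-carbon bond. The finished ring has C2-C8 measuring 1.51 Å at the product end of the path. The saddle point has C2-C8 measuring 2.26 Å at the transition state. The forecast of 2.20 Å for C2-C8 was 0.06 Å too short, which counts as a hit.

Then the carbon-oxygen bond. Its path ends with O5-C3 measuring 1.45 Å at the product end of the path. The optimised saddle point has O5-C3 measuring 2.45 Å at the transition state. The forecast of 2.42 Å for O5-C3 was 0.03 Å too short, which counts as a hit.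

For the electronic side of the saddle point, a note on terms: the bond orders are of Wiberg's kind, in the IAO basis and the charges are IAO charges, at B3LYP-D3(BJ)/def2-SVP. The two forming bonds stand at a C2-C8 bond order of 0.26 at the transition state and an O5-C3 bond order of 0.17. The bonds already present in the partners carry a C2-N7 bond order of 2.06, a C8-C3 bond order of 1.60 and an O5-N7 bond order of 1.43.

On charge, partner A has taken up 0.06 e of charge at the transition state, and partner B has given up 0.06 e of charge at the transition state.

Now the position along the path. C2-C8 has made 27% of its change in bond order at the transition state, and O5-C3 has made 18% of its change in bond order. On average the two forming bonds stand at 23% of their change in bond order. The blind forecast that the transition state would be early holds: the saddle point is early.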